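Start from the two molecules as drawn. The furan `Br[c:2]1[cH:7][cH:6]o[cH:3]1` is a ring of five atoms; its oxygen is flanked by C3 and C6, and bromine sits on C2, next to C3. The alkene `O=[N+]([O-])/[CH:1]=[CH:8]/C(F)(F)F` bears a nitro group on C1 and a trifluoromethyl group on C8.

Which bonds must change to reach `O=[N+]([O-])[C@@H:1]1[C@@H:3]2O[C@@H:6]([CH:7]=[C:2]2Br)[C@H:8]1C(F)(F)F`? C6-C8 forms and C3-C1 forms. C7-C2 rises to a double bond. C8-C1 drops to a single bond. The furan oxygen ends up bridging C3 and C6. At the exo transition state the reacting atoms make a ring of six atoms.

How high would one put the climb from the structures alone? The forecaster reasoned that the nitro and trifluoromethyl groups both pull electron density out of the double bond, which should make the alkene a good partner. It thought the furan a reluctant diene that the bromine should dampen slightly. For a furan it expected the barrier to come out on the low side.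

And the energy released? The forecaster argued that two sigma bonds replace two pi bonds. It reasoned that the furan gives up its ring stabilisation, so the release should be moderate.

A convention is needed before any value: what follows is electronic energy at ωB97M-V/def2-TZVP on geometries from B3LYP-D3(BJ)/def2-SVP in the gas phase wherever nothing else is named, with each barrier counted from the separated molecules. The saddle point then stands as an 11.7 kcal/mol barrier in electronic energy above the separated molecules at ωB97M-V/def2-TZVP//B3LYP-D3(BJ)/def2-SVP in the gas phase. The blind forecast of 15.5 kcal/mol for the barrier in electronic energy above the separated molecules at ωB97M-V/def2-TZVP//B3LYP-D3(BJ)/def2-SVP in the gas phase lies 3.8 kcal/mol over the calculated value. On the reaction energy, the blind forecast of -14.0 kcal/mol for the reaction energy in electronic energy between the separate, relaxed molecules of the two sides at ωB97M-V/def2-TZVP//B3LYP-D3(BJ)/def2-SVP in the gas phase lies 8.0 kcal/mol over the calculated value.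

What becomes of this barrier in other kinds of energy? With vibrations included, going from electronic energy to electronic energy with zero-point energy at B3LYP-D3(BJ)/def2-SVP in the gas phase raises the barrier, counted from the separated molecules, by 1.2 kcal/mol. The enthalpy of activation is the difference in heat content between the saddle point and the starting molecules, thermal terms included. Here going from electronic energy to enthalpy at B3LYP-D3(BJ)/def2-SVP in the gas phase moves the barrier, counted from the separated molecules, by 0.6 kcal/mol, which counts as about the same.

Next comes the free energy, where the calculation gives a 27.0 kcal/mol barrier in free energy (harmonic, 1 atm) above the separated molecules at ωB97M-V/def2-TZVP//B3LYP-D3(BJ)/def2-SVP in the gas phase. Treating the low modes differently yields a 27.7 kcal/mol barrier in free energy (low modes after Grimme, 1 atm) above the separated molecules at ωB97M-V/def2-TZVP//B3LYP-D3(BJ)/def2-SVP in the gas phase. With the other standard state the same saddle point has a 25.1 kcal/mol barrier in free energy (harmonic, 1 M) above the separated molecules at ωB97M-V/def2-TZVP//B3LYP-D3(BJ)/def2-SVP in the gas phase.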